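On seeing `N#Cc1cccc([N:9]=[N+:5]=[N-:8])c1.C[C:3]#[C:7]c1ccoc1>>C[c:3]1[n:9](-c2cccc(C#N)c2)[n:5][n:8][c:7]1-c1ccoc1` the forecaster thought of two new bonds closing a five-membered ring in one go, with no catalyst involved. The step drawn here, read from left to right, is a 1,3-dipolar cycloaddition of an azide to an alkyne. Partner A is `N#Cc1cccc([N:9]=[N+:5]=[N-:8])c1`, which bears N5, N8 and N9, and partner B is `C[C:3]#[C:7]c1ccoc1`, which bears C3 and C7.

The drawing shows the following. N9 carries a benzene ring, and a cyano group stands meta to the azide on that ring. C3 carries a methyl group and C7 carries a furan ring. N9-C3 and N8-C7 are the two bonds that form, and the new ring holds N9, N5, N8, C7 and C3.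

The forecaster reasoned that the cyano group would lower the orbitals of the azide slightly and make it somewhat more electrophilic. It thought that this should help a little with an alkyne made mildly electron-rich by the furan ring. The forecaster argued that internal alkynes react less readily than terminal ones, and that this would keep the barrier up. The forecaster pictured the furan ring taking up partial radical or anionic character at C7 if N9-C3 ran ahead. It reasoned too that N8 would have to reach the carbon bearing that ring. The forecaster concluded that N9-C3 would be the shorter of the two forming bonds. Both forming bonds were expected to stand beyond their final lengths, with azide and alkyne each only partly bent. The forecaster inferred that the transition state would lie roughly midway between reactants and product.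

What does the calculation make of all this? The level is ωB97M-V/def2-TZVP//B3LYP-D3(BJ)/def2-SVP in the gas phase, the energies are given in electronic energy and a barrier is counted from the separated molecules, unless something else is named.

The climb comes first. It breaks into the cost of reshaping each partner and the attraction between the reshaped pair: the 19.1 kcal/mol of electronic energy to distort partner A, the 11.6 kcal/mol of electronic energy to distort partner B and the electronic interaction energy of -15.5 kcal/mol between them add up to the barrier of 15.2 kcal/mol in electronic energy above the separated molecules at B3LYP-D3(BJ)/def2-SVP in the gas phase. The electronic distortion energy of partner B at B3LYP-D3(BJ)/def2-SVP in the gas phase, 11.6 kcal/mol, is smaller than that of partner A, 19.1 kcal/mol. The path has a single stage, and the climb for this step comes out as a 21.1 kcal/mol barrier at ωB97M-V/def2-TZVP//B3LYP-D3(BJ)/def2-SVP in the gas phase, in electronic energy, above the separated molecules. The blind forecast of 23.0 kcal/mol for the barrier in electronic energy above the separated molecules at ωB97M-V/def2-TZVP//B3LYP-D3(BJ)/def2-SVP in the gas phase was 1.9 kcal/mol too high, which counts as a hit. Over the whole step, from start to finish, the calculation has a -70.1 kcal/mol reaction energy at ωB97M-V/def2-TZVP//B3LYP-D3(BJ)/def2-SVP in the gas phase, in electronic energy, between the separate, relaxed molecules of the two sides.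

Now the ring as it takes shape. At the saddle point the optimised structure has N9-C3 measuring 2.30 Å at the transition state. The forecast of 2.12 Å for N9-C3 was 0.18 Å too short. On the furan side stands N8-C7 measuring 2.12 Å. The forecast of 2.25 Å for N8-C7 was 0.13 Å too long, which counts as a hit. N8-C7 at the transition state, 2.12 Å, is shorter than N9-C3, 2.30 Å. The forecast that N9-C3 would be the shorter forming bond does not hold. In the finished ring the computed structure has N9-C3 measuring 1.37 Å at the product end of the path and N8-C7 measuring 1.37 Å.

Next come the frontier orbitals of the two partners. Partner B brings the HOMO of partner B at -6.1 eV at B3LYP-D3(BJ)/def2-SVP, and partner A brings the LUMO of partner A at -2.0 eV at B3LYP-D3(BJ)/def2-SVP. The gap from the HOMO of partner B to the LUMO of partner A at B3LYP-D3(BJ)/def2-SVP, 4.0 eV, is smaller than the gap from the HOMO of partner A to the LUMO of partner B at B3LYP-D3(BJ)/def2-SVP, 6.7 eV. For charge and bonding, charges are IAO charges and bond orders are Wiberg bond orders in the IAO basis, at B3LYP-D3(BJ)/def2-SVP. Partner B has given up 0.08 e of charge at the transition state, and partner A has taken up 0.08 e of charge at the transition state.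

In the azide chain the calculation places a bond order of 1.40 for N9-N5 at the transition state and a bond order of 2.12 for N5-N8, and the alkyne keeps a bond order of 2.39 for C3-C7. How far have the two new bonds come at the saddle point? They stand at a bond order of 0.23 for N9-C3 and a bond order of 0.32 for N8-C7. N9-C3 has covered 19% of the way to its product bond order, and N8-C7 has covered 24% of the way to its product bond order. On average the two forming bonds stand at 22% of their change in bond order, and the calculation adds a synchronicity of 0.87 at the transition state. The blind forecast that the transition state would be central does not hold: this is an early transition state.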